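Bonds to make and break in `C=C[N:7]=[N+:5]=[N-:4].C[C:1]1=[C:9](C)C(=O)OC1=O>>C=C[N:7]1[N:5]=[N:4][C@:9]2(C)C(=O)OC(=O)[C@:1]12C`: N7-C1 and N4-C9 form, and nothing on the drawing breaks. N7-N5 drops to a single bond, and C1-C9 drops to a single bond. N5-N4 is drawn as a double bond on both sides, so the drawing alone shows no change there.

Note to self: read the left side slowly. The azide is the chain N7, N5, N4. N7 carries the vinyl group and is drawn neutral, N5 in the middle carries a formal plus charge, and N4 at the end carries a formal minus charge. The other partner is dimethylmaleic anhydride, a ring of five atoms made of C1, C9, two carbonyl carbons and the ring oxygen. C1 and C9 are joined by the ring's carbon-carbon double bond, and each bears one methyl group and one carbonyl carbon. The two alkene carbons carry the same substituents, so the drawing gives one connectivity whichever of them meets N7.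

Now the right side. The new ring holds N7, N5, N4, C9 and C1, and it shares the edge between C1 and C9 with the anhydride ring. The formal charges are gone. C1 now holds N7, C9 now holds N4, each of the two has four non-hydrogen neighbours, and both are drawn as stereocentres. The vinyl group stays on N7 with its double bond intact, and the carbonyl groups and the ring oxygen of the anhydride stay as drawn. No atom leaves: the product is one molecule holding every atom of both partners. All of this is one step, and at the saddle point the reacting atoms make up a ring of five atoms: N7, N5, N4, C9, C1.

Energies are electronic, at B3LYP-D3(BJ)/def2-SVP; the barrier is counted from the complex of the two partners; each number in a solvent rests on single points at the gas-phase geometries and is set against the gas phase; 0.5 kcal/mol or less counts as about the same.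

The calculation finds a barrier of 22.0 kcal/mol in the gas phase for closing N7-C1 and N4-C9 in the same step.

With the conductor-like model, acetonitrile lowers the barrier by 0.5 kcal/mol; toluene lowers it by 0.3 kcal/mol: both count as about the same as in the gas phase.

With SMD, acetonitrile lowers the barrier by 0.5 kcal/mol; toluene lowers it by 0.3 kcal/mol: both count as about the same as in the gas phase.

Which of the two continuum models is used, the conductor-like one or SMD, moves the barrier by no more than 0.5 kcal/mol for either solvent.

By charge is meant the IAO charge.

The labelled atoms are the azide nitrogens N7, N5 and N4 and the alkene carbons C1 and C9 of the anhydride ring as drawn; at them N7-C1 and N4-C9 form, N7-N5 and C1-C9 each drop to a single bond, and N5-N4 is drawn double on both sides.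

Signs aside, the labelled atoms bear 0.29 e less charge at the transition state than at the reactant end of the path.

In every 100 steps computed alike whose labelled atoms bear over 0.10 e less charge, signs aside, at the transition state, acetonitrile in the conductor-like model lowers the barrier in 30, raises it in 35 and leaves it about the same in 35: this step belongs to the 35 with about the same barrier; in SMD acetonitrile leaves this step's barrier about the same.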